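`C[C@:7]1(c2cccnc2)[CH2:6][O:5][C:3]1=O`

C7-C6 and O5-C3 have to be broken in the step drawn as `C[C@:7]1(c2cccnc2)[CH2:6][O:5][C:3]1=O>>C[C:7](c1cccnc1)=[C:3]=O.[CH2:6]=[O:5]`.

The step drawn here, read from left to right, is a [2+2] cycloreversion of a beta-lactone to a ketene and a carbonyl compound.

What stands on the left? The reactant `C[C@:7]1(c2cccnc2)[CH2:6][O:5][C:3]1=O` is one molecule with a four-membered ring of three carbons and one oxygen. In it, C3 is the carbonyl carbon and O5 is the ring oxygen. C6 is a methylene carbon.

What stands on the right? There are two molecules. The ketene `C[C:7](=[C:3]=O)c1cccnc1` holds C7 and C3, and C3 bears the carbonyl oxygen there as a terminal oxygen. Formaldehyde `[CH2:6]=[O:5]` holds C6 and O5.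

What do the two broken bonds join? They are the ring bonds that join the atoms of the ketene to the atoms of formaldehyde.

Which bonds are new? C7-C3 rises to a double bond, and C6-O5 rises to a double bond. Each of these pairs is already bonded in the ring, so the product side has no newly joined pair of atoms.

What sits at the reacting carbons? C7 carries a methyl group and a pyridine ring, attached at a ring carbon two bonds from the ring nitrogen. C7 is a stereocentre in the reactant and is none in the ketene.

Both reaction energies are differences between the separate, relaxed molecules of the two sides, product side less reactant side; everything here is at B3LYP-D3(BJ)/def2-SVP in the gas phase, the geometries and harmonic frequencies too; the class is one in which one molecule becomes two; each species counts as an ideal gas at 1 atm, 298.15 K. This step has an electronic reaction energy of 35.1 kcal/mol; in free energy it stands at 17.8 kcal/mol: a correction of -17.3 kcal/mol. One molecule ends as two, so vibration has turned into free motion: the entropy term alone comes to -13.6 kcal/mol; beside the entropy term stands -3.7 kcal/mol of zero-point energy and thermal enthalpy. Across all classes, over 8,144 computed steps in which one molecule becomes two (none larger than 24 non-hydrogen atoms), the correction has a median of -15.1 kcal/mol, and four in five lie between -17.1 kcal/mol and -13.3 kcal/mol; for a similar step of a class not counted here: take 15.1 kcal/mol off its electronic reaction energy; margin 2.0 kcal/mol. That margin comes from the steps counted, most of which lose a small molecule, and does not hold for every class: many steps that split a molecule take off about 18 kcal/mol. -17.5 kcal/mol is the median correction of 167 counted steps of this one class; four in five of them lie from -18.4 kcal/mol to -16.9 kcal/mol; this step's own correction lies inside that range. With the class known, take 17.5 kcal/mol off a further step's electronic reaction energy to get the one in free energy, with a margin of 0.9 kcal/mol, that range's farthest reach from its median; a margin here is on the correction alone, not on the reaction energy's own accuracy. The coarser rule, worked on this step, gives 20.0 kcal/mol where the calculation has 17.8 kcal/mol: 2.2 kcal/mol apart, outside the coarser rule's margin of 2.0 kcal/mol. By the class's median, 35.1 kcal/mol less 17.5 kcal/mol, the estimate for this step is 17.6 kcal/mol: a gap of 0.2 kcal/mol to the computed 17.8 kcal/mol, inside the class's margin of 0.9 kcal/mol; here the class's rule comes nearer.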